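What happens at each atom when these two molecules react, and what barrier does the step have?

Begin with the groups at the reacting atoms in `Clc1ccc([C:2]#[N+:4][S-:6])cc1.COC[C:9]#[CH:8]>>COC[c:9]1[c:2](-c2ccc(Cl)cc2)[n:4][s:6][cH:8]1`: C2 carries a chlorophenyl ring, C9 carries a methoxymethyl group, and C8 carries a hydrogen. As drawn, from left to right, this step is a 1,3-dipolar cycloaddition of a nitrile sulfide to an alkyne.

The nitrile sulfide, `[S-:6][N+:4]#[C:2]c1ccc(Cl)cc1`, is a chain of three atoms, C2, N4 and S6, with a triple bond C2-N4, a formal positive charge on N4 and a formal negative charge on S6. Its chlorine stands on the phenyl ring opposite the point where C2 is attached. The alkyne, `[CH:8]#[C:9]COC`, is terminal: C9-C8 is its triple bond, and C8 is the end carbon. In the methoxymethyl group a methylene carbon stands between C9 and the oxygen, and the oxygen bears a methyl group.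

Two bonds form: C2-C9 forms between the nitrile carbon and the inner alkyne carbon, and S6-C8 forms between sulfur and the end carbon. The product, `COC[c:9]1[cH:8][s:6][n:4][c:2]1-c1ccc(Cl)cc1`, has a five-membered ring that runs C9, C2, N4, S6, C8 and back to C9, and it is drawn neutral at every atom. C2-N4 and C9-C8, each drawn triple in its reactant, are ring bonds in the product.

The structures are the gas-phase ones throughout, and a solvent model is laid on them in single-point calculations; every barrier here is an electronic energy at B3LYP-D3(BJ)/def2-SVP; a barrier is counted from the separated molecules. For this step a barrier of 6.5 kcal/mol in the gas phase stands beside one of 8.0 kcal/mol in a conductor-like polarizable continuum model of toluene: a change of +1.5 kcal/mol. With 413 steps of this class counted, this change of medium moves the barrier by +1.3 kcal/mol in the median; +1.0 kcal/mol to +2.0 kcal/mol covers eight of ten steps; this step belongs to those counted and lies within that span. With a further step of the class in view, the estimate of the barrier in the conductor-like model of toluene is the value in the gas phase plus 1.3 kcal/mol, the margin being 0.7 kcal/mol (so far does the span reach from its median); what the margin covers is the shift's spread among the counted steps, not a model's error; the margin of this class is larger than half of its median shift (0.7 kcal/mol against 1.3 kcal/mol): in eight of ten counted steps the barrier shifts the same way, by +1.0 kcal/mol at one end and +2.0 kcal/mol at the other. Worked through for this step, 6.5 kcal/mol plus 1.3 kcal/mol equals 7.8 kcal/mol; in the conductor-like model of toluene the calculation finds 8.0 kcal/mol; the gap, 0.2 kcal/mol, lies inside the margin; without the 1.3 kcal/mol of the rule the gap is 1.5 kcal/mol.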